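In `N#CC[N:8]=[N+:7]=[N-:2].C[C:5]#[C:3]C#N>>C[c:5]1[n:8](CC#N)[n:7][n:2][c:3]1C#N` the bonds to be made are N8-C5 and N2-C3, and no bond has to be broken outright. As drawn, from left to right, this step is a 1,3-dipolar cycloaddition of an azide to an alkyne.

One molecule is a small organic azide. Its three nitrogens form a chain, N8, N7 and N2, joined by two double bonds as drawn, with a formal positive charge on the middle atom N7 and a formal negative charge on the terminal atom N2. N8 carries the rest of the molecule: a methylene group, which in turn bears a cyano group. The other molecule is an alkyne with two different ends. C5 bears a methyl group, C3 bears a cyano group, and a triple bond joins the two carbons. Neither of them carries a hydrogen.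

The two ends of the nitrogen chain are the atoms that take on new partners. N8, the nitrogen with the methylene group, is paired with C5, the carbon with the methyl group. N2, the bare terminal nitrogen, is paired with C3, the carbon with the cyano group. N7 gains no new partner and stays between N8 and N2. N8-N7, N7-N2 and C5-C3 remain links between the same atoms. The methyl group and both cyano groups stand outside the bonds that change.

What is new in the product is a five-membered ring of three nitrogens and two carbons, closed by N8-C5 and N2-C3. The formal charges of the azide are absent from it as drawn, and it holds every atom of both molecules.

The geometries come from B3LYP-D3(BJ)/def2-SVP; the barriers, electronic energies in the gas phase, count from the separated molecules. +3.5 kcal/mol: by so much this step's barrier moves from B3LYP-D3(BJ)/def2-SVP, 15.6 kcal/mol, to B3LYP-D3(BJ)/def2-TZVP, 19.1 kcal/mol. Over 131 steps of the class, computed alike, that change has a median of +3.6 kcal/mol; its middle eight tenths run from +3.0 kcal/mol to +4.9 kcal/mol: this step lies inside that span. The barrier at B3LYP-D3(BJ)/def2-SVP with the class's median added came within 1.3 kcal/mol of the barrier at B3LYP-D3(BJ)/def2-TZVP in eight of ten or more of these steps: allow for as much on a next step of the class. For this step too the sum came within the allowance: 19.2 kcal/mol, 0.1 kcal/mol from its barrier at B3LYP-D3(BJ)/def2-TZVP; with nothing added the two barriers lie 3.5 kcal/mol apart; this step is itself among the 131 steps counted.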